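`C[C:9](C)=[CH2:1].[H]/N=[C:7](/C)[NH2:5]`

Which groups sit at the reacting atoms? In isobutene, C9 holds two methyl groups and no hydrogen, and it is double-bonded to C1, a methylene end with two hydrogens and no carbon substituent. In acetamidine, C7 holds a methyl group, an imino group and an amino group, whose nitrogen is N5 and which carries two hydrogens. As drawn, the reaction is `C[C:9](C)=[CH2:1].[H]/N=[C:7](/C)[NH2:5]>>[H]/N=[C:7](/C)[CH2:1][C:9](C)(C)[NH2:5]`.

The steps of one class all share one pattern of changing bonds between the same elements; in this step a carbon-carbon bond forms, a carbon-nitrogen bond forms, a carbon-nitrogen bond breaks and a carbon-carbon double bond becomes a single bond; the members are steps that start from two molecules, taken from a public data set and computed anew. The class takes in which changing bonds share an atom and leaves out all else in a structure; in size the members go up to 10 non-hydrogen atoms.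

Which bonds change, and at which end of the double bond? C7-N5 breaks, so the amino group leaves the amidine carbon. C7-C1 forms at the methylene end of the double bond. N5-C9 forms at the end with the two methyl groups, and C9-C1 drops to a single bond.

What do the reacting atoms make at the saddle point? There, C7, C1, C9 and N5 form a ring of four atoms.

What is new in the product? It is one molecule, an open chain with no ring. C1 is now a methylene link between C7 and C9, and C9 bears N5 as an amino group beside its two methyl groups. C7, which bore two nitrogens, now bears one nitrogen and two carbons.

Barriers from the separated molecules, in electronic energy, in the gas phase, on geometries optimised at B3LYP-D3(BJ)/def2-SVP.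

Between M06-2X/def2-TZVP and ωB97M-V/def2-TZVP this step's barrier moves by -0.8 kcal/mol: from 63.6 kcal/mol to 62.8 kcal/mol. For that change the class's median is -0.9 kcal/mol over 217 steps computed alike; eight of ten lie between -2.0 kcal/mol and +0.2 kcal/mol; this step lies inside that span. The class's median move, -0.9 kcal/mol, is smaller than the allowance, so it is the allowance that counts; take the barrier at M06-2X/def2-TZVP of a next step computed alike and add the median of its class; the barrier at ωB97M-V/def2-TZVP should lie within 1.1 kcal/mol of that: the sum lay that near in eight of ten or more of the steps counted. Taken as it is, this step's barrier at M06-2X/def2-TZVP misses the one at ωB97M-V/def2-TZVP by 0.8 kcal/mol; once the median is added the distance is 0.1 kcal/mol (the sum: 62.7 kcal/mol): within the allowance. The 217 steps counted include this step.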